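Two structures, and a first thought about them: `C/[C:8]([C:7](F)=[CH2:2])=[CH:3]/[CH3:1]>>C/[C:8](=[C:7](\F)[CH3:2])[CH:3]=[CH2:1]`. The forecaster thought at once of one hydrogen travelling along a conjugated chain. As drawn, from left to right, this step is a [1,5]-sigmatropic hydrogen shift.

What can be read off the drawing before anything is estimated? C1 is a methyl carbon on C3, and it carries H1. From C3 the chain runs through a double bond to C8, on through a single bond to C7, and through a second double bond to C2, a methylene end. C7 bears the fluorine and C8 bears a methyl group. H1-C1 breaks and H1-C2 forms. In the same step C1-C3 rises to a double bond and C8-C7 rises to a double bond. C3-C8 drops to a single bond and C7-C2 drops to a single bond. The drawing is silent on how high the pass is and on where the hydrogen stands at its top, and a sceptic wants both.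

The forecaster pictured a single concerted passage through a cyclic transition state. It reasoned that the cost should come mainly from bending the chain into that cycle and from partly breaking a strong carbon-hydrogen bond. The forecaster thought the fluorine on C7 should make C2 slightly more nucleophilic toward the migrating hydrogen. That should shave a little off the barrier. The forecaster judged the reaction to be close to thermoneutral, and it inferred a nearly symmetric transition state from that. The forecaster expected both partial bonds to H1 to have nearly one length. It expected H1-C1 to be a touch longer than H1-C2, since C2 should be slightly activated as the acceptor. The transition state would then be central.

What has to be known first is the height of the pass. A figure needs its terms fixed: what follows is electronic energy at ωB97M-V/def2-TZVP on geometries from B3LYP-D3(BJ)/def2-SVP in the gas phase, with each barrier counted from the reactant at its lowest located minimum, wherever nothing else is named. The barrier in electronic energy above the reactant at its lowest located minimum in the gas phase, always with the saddle point and the minima on both sides as optimised at B3LYP-D3(BJ)/def2-SVP, comes to 34.7 kcal/mol at B3LYP-D3(BJ)/def2-SVP, 35.7 kcal/mol at B3LYP-D3(BJ)/def2-TZVP, 32.9 kcal/mol at PBE0-D3(BJ)/def2-SVP, 37.2 kcal/mol at ωB97X-D/def2-TZVP and 37.9 kcal/mol at ωB97M-V/def2-TZVP. The blind forecast of 35.0 kcal/mol for the barrier in electronic energy above the reactant at its lowest located minimum at ωB97M-V/def2-TZVP//B3LYP-D3(BJ)/def2-SVP in the gas phase turned out 2.9 kcal/mol too low.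

Does a surrounding medium change that height? At B3LYP-D3(BJ)/def2-SVP, in electronic energy, the SMD (solvation model based on density) continuum model of acetonitrile in place of the gas phase moves the barrier, counted from the reactant at its lowest located minimum, by 0.1 kcal/mol: the two values count as about the same. Likewise, at B3LYP-D3(BJ)/def2-SVP, in electronic energy, the SMD (solvation model based on density) continuum model of toluene in place of the gas phase moves the barrier, counted from the reactant at its lowest located minimum, by 0.1 kcal/mol: the two values count as about the same.

And how do the two ends of the path compare? The step carries a reaction energy that comes to -3.1 kcal/mol between the reactant and the product, each at its lowest located minimum, in electronic energy at ωB97M-V/def2-TZVP//B3LYP-D3(BJ)/def2-SVP in the gas phase.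

Next, where does the hydrogen stand at the top of the pass? Start from the bond it leaves. The reactant has H1-C1 measuring 1.10 Å at the reactant end of the path. Turning to the saddle point, the optimised structure has H1-C1 measuring 1.43 Å at the transition state. The forecast of 1.43 Å for H1-C1 turned out exactly right, which counts as a hit. Then the bond it reaches, at that same point: the calculation has H1-C2 measuring 1.44 Å. The forecast of 1.41 Å for H1-C2 turned out 0.03 Å too short, which counts as a hit. Side by side, H1-C2 at the transition state, 1.44 Å, and H1-C1, 1.43 Å, are about the same. The product has H1-C2 measuring 1.10 Å at the product end of the path.

A second measure is needed beside the lengths: by bond order is meant the Wiberg bond order in the IAO basis, by charge the IAO charge, at B3LYP-D3(BJ)/def2-SVP. At the saddle point the two bonds to H1 show an H1-C1 bond order of 0.46 at the transition state and an H1-C2 bond order of 0.46. Along the chain the calculation has a C1-C3 bond order of 1.38 and a C8-C7 bond order of 1.37. The other two links of the chain stand at a C3-C8 bond order of 1.44 and a C7-C2 bond order of 1.36.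

What share of the whole change do those figures amount to? H1-C1 stands at 52% of its change in bond order, and H1-C2 stands at 48% of its change in bond order. On average the two forming and breaking bonds stand at 50% of their change in bond order. Is one bond running in front of the other? At the transition state, H1-C1 and H1-C2 are about equally far along, and along the path H1-C1 and H1-C2 change together. Does the path pause anywhere on the way? The path runs in one stage. That leaves the look of the transition state: the blind forecast that the transition state would be central holds: the transition state is central.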